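`C[C:5]([O:3][C@H:7](c1ccco1)[CH:1]=[CH2:6])=[NH:9]`

Reading this as a synthetic chemist, I start with what sits on the atoms that react. C7 carries the furan ring and O3, and it is joined to C1 of a vinyl group that ends in the methylene carbon C6. O3 ties C7 to C5, and C5 bears a methyl group and a double bond to N9, a nitrogen with one hydrogen on it. So the furan ring sits on the carbon that loses its oxygen, and the methylene end of the vinyl group is the carbon that takes on the nitrogen.

The step as drawn is `C[C:5]([O:3][C@H:7](c1ccco1)[CH:1]=[CH2:6])=[NH:9]>>C[C:5](=[O:3])[NH:9][CH2:6]/[CH:1]=[CH:7]/c1ccco1`. As drawn, from left to right, this step is a [3,3]-sigmatropic rearrangement of an allylic imidate to an amide (the Overman type).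

N9-C6 forms and O3-C7 breaks. C5-O3 rises to a double bond and N9-C5 drops to a single bond, so C5 ends up as the amide carbonyl carbon with the nitrogen still on it. C7-C1 rises to a double bond and C1-C6 drops to a single bond, so the furan ring now stands on a double bond, and the amide nitrogen sits on the methylene carbon C6. The calculation has these reacting atoms in a ring of six atoms at the transition state, in the chair shape.

For the numbers, the level is B3LYP-D3(BJ)/def2-SVP in the gas phase, the energies are given in electronic energy and a barrier is counted from the minimum at the reactant end of the path, unless something else is named. For the bonds, charges are IAO charges and bond orders are Wiberg bond orders in the IAO basis.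

Now keep an eye on N9-C6 and O3-C7 along the path: the point at 2% of the stretch of the path in which the bonds change has an electronic energy at B3LYP-D3(BJ)/def2-SVP in the gas phase of 19.7 kcal/mol above the minimum at the reactant end of the path, with 2.62 Å for N9-C6 (bond order 0.04), 1.55 Å for O3-C7 (0.80).

Where does the transition state lie on this stretch? 38% of the stretch of the path in which the bonds change lies before the transition state.

How high does it stand? The calculation gives a barrier that comes to 30.7 kcal/mol above the minimum at the reactant end of the path, in electronic energy at B3LYP-D3(BJ)/def2-SVP in the gas phase. Beside that stands a barrier that comes to 37.6 kcal/mol above the minimum at the reactant end of the path, in electronic energy at ωB97M-V/def2-TZVP//B3LYP-D3(BJ)/def2-SVP in the gas phase.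

How far have the two changing bonds moved by then? The two forming and breaking bonds have made 41% of their change in bond order at the transition state, on average: by that measure (under 40% early, over 60% late) it is central; where it lies on the way, in per cent of the stretch, is another measure.

Do O3-C7 and N9-C6 change together, or one after the other? Along the path N9-C6 lags behind O3-C7. Put in numbers, O3-C7 reaches half of its change at 32% of the stretch of the path in which the bonds change, and N9-C6 reaches half of its change at 59% of that stretch. The path has a single stage.

Now back to N9-C6 and O3-C7: the point at 75% of the stretch of the path in which the bonds change has an electronic energy at B3LYP-D3(BJ)/def2-SVP in the gas phase of 17.9 kcal/mol above the minimum at the reactant end of the path, with 1.88 Å for N9-C6 (bond order 0.70), 2.30 Å for O3-C7 (0.08).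

At 75% of that stretch the path is not yet at its end: the energy there lies 43.3 kcal/mol above the minimum at the product end of the path. The step has a reaction energy of -25.4 kcal/mol between the minima at the two ends of the path, in electronic energy at B3LYP-D3(BJ)/def2-SVP in the gas phase.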